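Let us put both partners on the board and read what is drawn. The nitrone is `CC/[CH:9]=[N+:2](/C)[O-:8]`. Its carbon C9 carries an ethyl group and one hydrogen, the nitrogen N2 carries a methyl group and a formal positive charge, and O8 carries the formal negative charge. The alkene is `NC(=O)[CH:3]=[CH2:1]`. Here C1 is the bare methylene end, and C3 is the carbon that bears the primary amide group. The product is `CC[C@H:9]1[N:2](C)[O:8][CH2:1][C@@H:3]1C(N)=O`, a saturated ring of five atoms in which oxygen and nitrogen are neighbours, with the ethyl group and the amide group on adjacent ring carbons.

Now the bookkeeping. Two new bonds appear: C9-C3 forms, and O8-C1 forms. In the drawing, C9-N2 drops to a single bond, and C3-C1 drops to a single bond. So the oxygen end of the nitrone meets the methylene carbon, and the nitrone carbon meets the carbon next to the amide. At the transition state the reacting atoms form a ring of five atoms, and the calculation has it as endo, with the acrylamide s-cis.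

What do we want to know? How long are the two forming bonds at points along the way, and what bond orders go with them? Where on the path does the transition state lie? How high is the barrier? Does the path run in a single stage or in several?

We need two conventions on the board. On energies: unless something else is named, an energy here is an electronic energy at B3LYP-D3(BJ)/def2-SVP in the gas phase, and a barrier is counted from the complex of the two partners. On the bonding measures: by bond order is meant the Wiberg bond order in the IAO basis, by charge the IAO charge.

We walk from the reactant end. At our opening stop we look at the two gaps between the partners, the carbon-carbon one and the oxygen-carbon one, and at the energy that goes with them. In the calculation, 25% into the stretch of the path in which the bonds change, the electronic energy at B3LYP-D3(BJ)/def2-SVP in the gas phase stands at 7.5 kcal/mol above the complex of the two partners; C9-C3 is 2.55 Å long (bond order 0.11), O8-C1 is 2.24 Å long (0.19).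

Next we look at the same two distances at the top of the profile, and we ask where that top stands. The calculation locates it: the transition state comes at 52% of the stretch of the path in which the bonds change. At that place, 52% into the stretch of the path in which the bonds change, the electronic energy at B3LYP-D3(BJ)/def2-SVP in the gas phase stands at 12.4 kcal/mol above the complex of the two partners; C9-C3 is 2.24 Å long (bond order 0.35), O8-C1 is 1.95 Å long (0.45). As for its character, judged by how far the bond changes have come, the transition state is central.

What about each new bond's own progress? For the carbon-carbon bond, C9-C3 reaches half of its change at 62% of the stretch of the path in which the bonds change. For the oxygen-carbon bond, O8-C1 reaches half of its change at 55% of that stretch.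

Then the question of the profile's shape, which the computed path settles: the path has a single stage.

That leaves the height. The path itself shows a barrier of 12.4 kcal/mol in electronic energy above the complex of the two partners at B3LYP-D3(BJ)/def2-SVP in the gas phase. A single-point energy on the same geometries yields a barrier of 14.8 kcal/mol in electronic energy above the complex of the two partners at ωB97M-V/def2-TZVP//B3LYP-D3(BJ)/def2-SVP in the gas phase.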